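`c1cc(-c2cn([C@H]3CCCC[C:7]3=[O:2])nn2)cs1.[IrH+:1]<-1<-2<-3<-45(<-[NH:6](C)CC[O:3]5)<-[cH]5[cH]1[cH-]4[cH]3[cH]52`

Next to the metal Ir1 sit the hydride H1 and the amine nitrogen N6, which holds H6: `c1cc(-c2cn([C@H]3CCCC[C:7]3=[O:2])nn2)cs1.[IrH+:1]<-1<-2<-3<-45(<-[NH:6](C)CC[O:3]5)<-[cH]5[cH]1[cH-]4[cH]3[cH]52>>c1cc(-c2cn([C@H]3CCCC[C@@H:7]3[OH:2])nn2)cs1.[Ir+:1]1<-2<-3<-4<-5(<-[cH]6[cH]2[cH-]3[cH]4[cH]56)[N:6](CC[O:3]1)C`. In the starting complex Ir1 holds cyclopentadienyl and an amino alkoxide, and an ethylene chain joins N6 to O3. The origin of both energies and geometries is a neural network potential, OrbMol v2. The charges drawn on the metal and on its ring cancel, and the complex is neutral. The ketone carbon C7 belongs to a cyclohexanone ring, whose neighbouring carbon carries a triazole with a thiophene on it. What happens here is the reduction of a carbonyl group by an iridium hydride and the amine bound beside it. In the drawing C7-H1 and O2-H6 form, and Ir1-H1 and N6-H6 break. At the start and at the end the two molecules make up one complex.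

The forecaster had the drawing, the kind of step, the method and a note on the starting form, but no number. The forecaster took the bare cyclopentadienyl ring for a strong donor, yet a weaker one than a fully methylated ring, and judged H1 fairly hydridic on an electron-rich iridium centre. It reckoned that alkoxide O3 added electron density and that donation from the emerging amido nitrogen made N6-H6 a reasonably good proton donor. It took the triazole on the alpha carbon to activate the ketone by withdrawing electrons from C7, and it judged that the outer-sphere approach tolerated the hindrance from that ring substituent. The start was pictured as a hydrogen-bonded pair whose attraction was partly paid back on the way to the saddle point, leaving a barrier of mild height. Hydride movement was thought to lead and proton movement to follow in one concerted, asynchronous transfer, with a somewhat early to central saddle point. The end was pictured as an unsaturated amido alkoxide of iridium, helped by strong nitrogen and oxygen donation, but the lost metal hydride and nitrogen-hydrogen bonds roughly offset the gain from the alcohol, which pointed to a slightly uphill step.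

The calculation gives this geometry. The hydride still bridges metal and carbon at the saddle point, nearer to carbon, while the proton is on the move. Ir1-H1 goes from 1.58 Å at the start to 1.93 Å at the saddle point; the guess for Ir1-H1 in the transition state, 1.74 Å, proved 0.19 Å too short. C7-H1 goes from 1.25 Å at the saddle point to 1.10 Å at the end; the guess for C7-H1 at the saddle point, 1.60 Å, ended up 0.35 Å too long. At the start N6-H6 is 1.02 Å, at the saddle point 1.19 Å. No length is given for O2-H6 in the transition structure, where the method is less sure. O2-H6 is 0.97 Å at the end. At the start O2-C7 is 1.21 Å, at the transition state 1.32 Å, at the end 1.41 Å. Ir1-N6 is 2.14 Å at the start, 2.08 Å at the transition state and 1.93 Å at the end. Ir1-O3 goes from 2.06 Å at the start to 2.00 Å in the transition state and to 1.96 Å at the end. At the saddle point the angle Ir1-H1-C7 comes to 144°.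

OrbMol v2 was fitted to ωB97M-V/def2-TZVPD, and a small network taught at this level on like steps corrected its electronic energies. Electronic energies hold no zero-point energy, and a hydrogen moves in this step. Gas-phase electronic energy is meant, counted from the starting minimum. The energy profile crosses a 21.7 kcal/mol barrier. The start is one located arrangement of the partners, in one conformer, which need not be the lowest. The forecast of 9.0 kcal/mol for the barrier ended up 12.7 kcal/mol too low. Counted from the start, the final form is 3.5 kcal/mol higher. For the end minus the start the guess came to 3.0 kcal/mol, 0.5 kcal/mol too low.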